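`O=C1CC[N+:8](=[CH2:5])[N-:1]1.c1cc([C:7]#[CH:4])ccn1`

Does the barrier of this cycloaddition go along with its reaction energy when only the group on C7 changes?

Let us put the 4-pyridyl member on the board and read the drawing slowly, with no energy in sight yet: `O=C1CC[N+:8](=[CH2:5])[N-:1]1.c1cc([C:7]#[CH:4])ccn1>>O=C1CC[N:8]2[CH2:5][CH:4]=[C:7](c3ccncc3)[N:1]12`. On the left stands `[CH2:5]=[N+:8]1CCC(=O)[N-:1]1`. Its ring has five atoms: a carbonyl carbon, two methylene carbons and two nitrogens side by side. N8 carries the formal plus charge and a double bond out of the ring to the methylene end, C5. N1 carries the formal minus charge and sits next to the carbonyl carbon. Beside this ring molecule stands the alkyne `[CH:4]#[C:7]c1ccncc1`, whose triple bond joins C7, the carbon that bears the ring, to C4, the terminal carbon with its hydrogen.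

Now we connect the atoms. C5-C4 forms and N1-C7 forms, in the same step. No bond breaks as drawn. C5-N8 drops to a single bond, and C4-C7 drops to a double bond. The product is `O=C1CC[N:8]2[CH2:5][CH:4]=[C:7](c3ccncc3)[N:1]12`, and it has two five-membered rings that share a nitrogen-nitrogen bond. The new double bond lies between C4 and C7, and the group from the alkyne stays on C7, right next to N1.

All five members make this same change: one ring molecule, the same two new bonds, the terminal carbon C4 going to C5 each time. What differs sits on C7 alone, on one of the two alkyne carbons that take up a new bond. So we can sort the members by what touches C7 as drawn.

Two members place a methylene group between C7 and a functional group. The cyanomethyl member, `[CH:4]#[C:7]CC#N`, ends in the cyano group, and the (methoxycarbonyl)methyl member, `[CH:4]#[C:7]CC(=O)OC`, ends in the ester group. The other three bond a ring straight to C7: the 4-pyridyl member we have already drawn, the 4-bromophenyl member, `C#Cc1ccc(Br)cc1`, and the pentafluorophenyl member, `C#Cc1c(F)c(F)c(F)c(F)c1F`. Opposite the alkyne, the 4-pyridyl ring has its nitrogen and the 4-bromophenyl ring its bromine, while the pentafluorophenyl ring bears fluorine on all five remaining carbons.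

That gives us three things to ask of the calculation. How high is the climb for each member? What does the saddle point look like? And what lies between the two ends of the reaction?

We need the convention for the energies now: unless something else is named, an energy here is an electronic energy at ωB97M-V/def2-TZVP on geometries from B3LYP-D3(BJ)/def2-SVP in the gas phase and a barrier is counted from the separated molecules.

How high does each member have to climb? In rising order of the barrier in electronic energy above the separated molecules at ωB97M-V/def2-TZVP//B3LYP-D3(BJ)/def2-SVP in the gas phase: the (methoxycarbonyl)methyl member, 3.1 kcal/mol; the pentafluorophenyl member, 4.8 kcal/mol; the cyanomethyl member, 6.0 kcal/mol; the 4-pyridyl member, 8.8 kcal/mol, and the 4-bromophenyl member, 8.9 kcal/mol, about the same. The board also gets a range of 5.8 kcal/mol between the lowest and the highest value of the barrier in electronic energy above the separated molecules at ωB97M-V/def2-TZVP//B3LYP-D3(BJ)/def2-SVP in the gas phase in the series. Beside it we write a range of 5.6 kcal/mol between the lowest and the highest value of the barrier in electronic energy above the separated molecules at B3LYP-D3(BJ)/def2-SVP in the gas phase in the series.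

Let us leave the heights for a moment and go to the saddle point itself. We need one more convention there: by bond order is meant the Wiberg bond order in the IAO basis, by charge the IAO charge, at B3LYP-D3(BJ)/def2-SVP. Where on the path does the saddle point stand? The transition state is early in all five members.

Take the carbon-carbon contact, C5-C4, across all the members. In rising order of the length of C5-C4 at the transition state: the pentafluorophenyl member, 2.10 Å, and the (methoxycarbonyl)methyl member, 2.11 Å, and the 4-bromophenyl member, 2.11 Å, and the 4-pyridyl member, 2.11 Å, about the same; the cyanomethyl member, 2.16 Å. And on the other side of the new ring, at N1-C7, the atom that carries the varied group? In rising order of the length of N1-C7 at the transition state: the cyanomethyl member, 2.34 Å; the (methoxycarbonyl)methyl member, 2.39 Å; the 4-pyridyl member, 2.53 Å, and the 4-bromophenyl member, 2.54 Å, and the pentafluorophenyl member, 2.56 Å, about the same.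

Does the N1-C7 distance go along with the barrier?

Among the five members, in five of the seven pairs that differ in both, the lower barrier in electronic energy above the separated molecules at ωB97M-V/def2-TZVP//B3LYP-D3(BJ)/def2-SVP in the gas phase goes with the shorter N1-C7 distance at the transition state, in the other two with the longer: the two do not go one way together; in two further pairs the barrier differs though that distance does not.

We can also compare the two new bonds inside a single structure. Which of them has come further in the drawn case, with the 4-pyridyl ring on C7? C5-C4 is further along than N1-C7 at the transition state of the 4-pyridyl member. And in the two other members with a ring on C7? At the transition state of the 4-bromophenyl member, C5-C4 is further along than N1-C7, and at the transition state of the pentafluorophenyl member, C5-C4 is further along than N1-C7.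

One atom deserves a look of its own, the carbon where the variation sits. What charge does C7 carry at the saddle point in each member? For the members with a ring there, the calculation finds 0.00 e on C7 at the transition state of the 4-pyridyl member, 0.00 e on C7 at the transition state of the 4-bromophenyl member and 0.00 e on C7 at the transition state of the pentafluorophenyl member. With a methylene group between C7 and the functional group, we write down 0.00 e on C7 at the transition state of the cyanomethyl member and 0.02 e on C7 at the transition state of the (methoxycarbonyl)methyl member.

That brings us back to the question we started with, and to the two ends of the reaction: the separate molecules on the left, the bicyclic product on the right. What lies between them for each member? In rising order of the reaction energy in electronic energy between the separate, relaxed molecules of the two sides at ωB97M-V/def2-TZVP//B3LYP-D3(BJ)/def2-SVP in the gas phase: the cyanomethyl member, -63.2 kcal/mol, and the (methoxycarbonyl)methyl member, -62.9 kcal/mol, about the same; the pentafluorophenyl member, -59.0 kcal/mol, and the 4-pyridyl member, -58.3 kcal/mol, and the 4-bromophenyl member, -58.2 kcal/mol, about the same.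

Does the reaction energy go along with the barrier here?

Among the five members, in five of the six pairs that differ in both, the lower barrier in electronic energy above the separated molecules at ωB97M-V/def2-TZVP//B3LYP-D3(BJ)/def2-SVP in the gas phase goes with the lower reaction energy between the separate, relaxed molecules of the two sides, in the other one with the higher; in three further pairs the barrier differs though the reaction energy does not.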